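Student: In `[N-:5]=[N+:3]=[O:4].COC(=O)C[C:7]#[C:6]C>>COC(=O)C[c:7]1[n:5][n:3][o:4][c:6]1C`, which atoms make up the ring in which the bonds change, and what happens at each of them?

Tutor: At the saddle point the reacting atoms form a ring of five atoms: O4, N3 and N5 from nitrous oxide, C6 and C7 from the alkyne. The step drawn here, read from left to right, is a 1,3-dipolar cycloaddition of nitrous oxide to an alkyne.

Nitrous oxide, `[N-:5]=[N+:3]=[O:4]`, is an open chain of three atoms, drawn with N5 at one end bearing a formal negative charge, N3 in the middle bearing a formal positive charge, and O4 at the other end. Each end is joined to N3 by a double bond as drawn. The alkyne, `COC(=O)C[C:7]#[C:6]C`, has a triple bond between C6 and C7. C6 bears a methyl group, and C7 bears a methylene group that carries the methyl ester.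

The two ends of the chain bond to the two alkyne carbons: O4-C6 forms on one side and N5-C7 forms on the other. O4-N3 and N3-N5, drawn double in nitrous oxide, and C6-C7, drawn triple in the alkyne, are ring bonds in the product. That product, `COC(=O)C[c:7]1[n:5][n:3][o:4][c:6]1C`, has a new five-membered ring, in which C6 now bears O4 and the methyl group, and C7 bears N5 and the methylene group.

The class here is one where two molecules meet at the saddle point; the barriers stand above the separated molecules, and B3LYP-D3(BJ)/def2-SVP supplied energies, geometries and harmonic frequencies, for ideal gases at 298.15 K, 1 atm each. A free energy of activation holds more than the electronic barrier: the changes in zero-point energy and thermal enthalpy, and the entropy change times minus the temperature. For this step the calculation gives 22.7 kcal/mol in electronic energy and 34.4 kcal/mol in free energy: its correction is +11.7 kcal/mol. Taken alone the entropy term amounts to +11.7 kcal/mol; joining two freely moving molecules into one unit at the saddle point trades translation and rotation for vibration. 119 of this class's steps give a median correction of +11.0 kcal/mol; their middle four fifths span +10.5 kcal/mol to +12.3 kcal/mol; the step told here lies inside that range. On a further step of the class add 11.0 kcal/mol to the electronic barrier and keep a margin of 1.3 kcal/mol: that held in at least four of five counted steps. The rule's answer for this step is 33.7 kcal/mol, the calculated barrier 34.4 kcal/mol; they part by 0.7 kcal/mol: inside the margin.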